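`[F:4][C:3][F:9].CC(C)(c1ccc(Br)cc1)[C:6]#[CH:8]>>CC(C)(c1ccc(Br)cc1)[C:6]1=[CH:8][C:3]1([F:4])[F:9]`

`[F:4][C:3][F:9].CC(C)(c1cccc(F)c1)[C:6]#[CH:8]>>CC(C)(c1cccc(F)c1)[C:6]1=[CH:8][C:3]1([F:4])[F:9]`

The two reactions drawn here belong to one class: read from left to right, each is an addition of a singlet carbene to an alkyne (a cyclopropene forms).

The carbene partner is the same in both reactions: difluorocarbene, a single carbon, C3, carrying two fluorines, F4 and F9. The reacting end of the alkyne is the same too: a terminal triple bond, C6-C8, with a hydrogen on C8. C6 is bonded to a carbon that has no hydrogen and holds two methyl groups and a benzene ring. In the 4-bromophenyl member and in the 3-fluorophenyl member alike, the carbene carbon attaches to both alkyne carbons: C3-C8 forms and C3-C6 forms. No bond breaks as drawn; C6-C8 is drawn triple on the left and double on the right.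

Each product is a cyclopropene, a three-membered carbon ring with one double bond. In it C3 holds both fluorines, C8 keeps its hydrogen, and C6 keeps the carbon with the two methyl groups.

The one change between the reactions is the halogen on the benzene ring. The 4-bromophenyl member has a bromine para to the ring carbon that joins the methyl-bearing carbon; the 3-fluorophenyl member has a fluorine meta to that ring carbon. Neither halogen stands on C3, C6 or C8, or on the carbon next to C6: each is further off, out on the ring.

The barriers are given at B3LYP-D3(BJ)/def2-SVP, in the gas phase, all of them; at 1.0 kcal/mol or less a gap counts as too close to call; the zero of both barriers is the separated molecules; no structure is optimised anew for the other kind of energy: geometries and harmonic frequencies are those of B3LYP-D3(BJ)/def2-SVP; for the free energies every molecule counts as an ideal gas at 1 atm and 298.15 K; from two separated molecules a barrier in free energy also counts the free motion that is lost when the two move as one at the saddle point, which the electronic energy leaves out.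

The barriers in electronic energy are 4.2 kcal/mol for the 4-bromophenyl member and 5.7 kcal/mol for the 3-fluorophenyl member, a gap of 1.5 kcal/mol with the 4-bromophenyl member as the lower.

The 4-bromophenyl member comes to a barrier of 16.3 kcal/mol in free energy, the 3-fluorophenyl member to one of 17.5 kcal/mol: the 4-bromophenyl member has the lower barrier, by 1.2 kcal/mol.

Between electronic energy and free energy the two barriers move by +12.1 kcal/mol (the 4-bromophenyl member) and +11.8 kcal/mol (the 3-fluorophenyl member); the gap between the two, counted as the 3-fluorophenyl member's barrier less the 4-bromophenyl member's, changes from +1.5 kcal/mol to +1.2 kcal/mol, by 0.3 kcal/mol.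

Among 79 counted pairs that 36 reactions of the class form, 11.8 kcal/mol is the median size of a barrier's move and 0.2 kcal/mol that of a gap's; eight of ten gaps move by 0.5 kcal/mol or less; 33 of the pairs have a gap that is called in electronic energy: in free energy the order is kept in 30 of these, turned round in none and too close to call in 3; this pair is one of those counted.

Should a further pair of this class come up, the estimate of the gap in free energy is the gap in electronic energy, to within 0.5 kcal/mol in eight cases of ten; against a gap's 0.2 kcal/mol, a barrier's own median move is 11.8 kcal/mol: twice as much or more; the 0.5 kcal/mol comes from the spread of the gaps' moves and says nothing of the error of the harmonic treatment.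

Here the gap moves by 0.3 kcal/mol, which is within the allowance of 0.5 kcal/mol; the pair's order holds: the 4-bromophenyl member has the lower barrier in electronic energy and in free energy.

How often such an estimate holds was counted on some computed cases of the class; for further cases it may hold less often.

The electronic barriers are better taken from ωB97M-V/def2-TZVP, which on the same geometries gives 11.2 kcal/mol for the 4-bromophenyl member and 12.3 kcal/mol for the 3-fluorophenyl member.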